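`CC(=O)[C:4]1=[CH:2][CH2:8][N:3]=[N:1][CH2:6]1`

An acetyl group sits on C4, and C4 is bonded to C6 and, by a double bond, to C2. C6 and C8 are methylene carbons, each bonded to a ring nitrogen, and C2 carries one hydrogen. The step is drawn as `CC(=O)[C:4]1=[CH:2][CH2:8][N:3]=[N:1][CH2:6]1>>CC(=O)[C:4]([CH:2]=[CH2:8])=[CH2:6].[N:3]#[N:1]`. As drawn, from left to right, this step is a retro-Diels-Alder loss of dinitrogen from a 3,6-dihydropyridazine to a diene. On the left stands one molecule, a six-membered ring holding two adjacent nitrogens. On the right stand two molecules: the open-chain diene `[CH2:8]=[CH:2][C:4](=[CH2:6])C(C)=O` and dinitrogen `[N:3]#[N:1]`. Two bonds break, C8-N3 and C6-N1. C8-C2 rises to a double bond, and C4-C6 rises to a double bond. C6 and C8 become the two methylene ends of the diene. C2-C4 drops to a single bond. N1-N3, drawn double in the ring, becomes the triple bond of dinitrogen. The comparison is of electronic energies in the gas phase; one set of geometries, optimised at B3LYP-D3(BJ)/def2-SVP, serves both levels; each reaction energy is taken between the separate, relaxed molecules of the two sides. This step's reaction energy reads -32.9 kcal/mol at M06-2X/def2-TZVP and -32.2 kcal/mol at ωB97M-V/def2-TZVP: the reaction energy shifts by +0.7 kcal/mol. Within the class, over 345 counted steps, the median shift is +1.1 kcal/mol and eight of ten fall between +0.6 kcal/mol and +1.8 kcal/mol; this step is among those counted and lies inside that span. Given a further step of the class, add 1.1 kcal/mol to its reaction energy at M06-2X/def2-TZVP to estimate the one at ωB97M-V/def2-TZVP, allowing 0.7 kcal/mol, that span's farthest reach from its median; the margin tells how well the one level can stand in for the other in this class, not how accurate either is. Worked on this step, -32.9 kcal/mol plus 1.1 kcal/mol makes -31.8 kcal/mol, where ωB97M-V/def2-TZVP gives -32.2 kcal/mol; the difference, 0.4 kcal/mol, is inside the margin.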